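`COc1cccc[n:7]1.[CH3:3][Br:4]`

What number is "the barrier" of the step below, and how does that number depend on where the count starts, on the level of theory and on the medium? The first partner is a six-membered ring with a single ring nitrogen and a methoxy group. That nitrogen is N7, and it carries no substituent of its own; one ring carbon next to it bears the methoxy group, and the ring carbon on its other side bears a hydrogen. The second partner has a single carbon, C3, which holds three hydrogens and Br4. As drawn, the step is `COc1cccc[n:7]1.[CH3:3][Br:4]>>COc1cccc[n+:7]1[CH3:3].[Br-:4]`. N7-C3 forms and C3-Br4 breaks in the same step. Two neutral partners become a pair of ions: the ring nitrogen ends with a formal positive charge, and the bromine ends as an anion with a formal negative charge. As drawn, from left to right, this step is a Menshutkin-type alkylation of an azine at nitrogen by an alkyl halide.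

How high is the saddle point between these two ends? The level is ωB97M-V/def2-TZVP//B3LYP-D3(BJ)/ma-def2-SVP (with p functions on hydrogen) in a conductor-like polarizable continuum model of acetonitrile and the energies are given in electronic energy, unless something else is named; a barrier is counted from the separated molecules; the geometries were optimised in that medium too. The step has a barrier in electronic energy above the separated molecules at ωB97M-V/def2-TZVP//B3LYP-D3(BJ)/ma-def2-SVP (with p functions on hydrogen) in a conductor-like polarizable continuum model of acetonitrile that comes to 17.1 kcal/mol. A second starting point is the complex that the two partners form. Counted from there, the step has a barrier in electronic energy above the complex of the two partners at ωB97M-V/def2-TZVP//B3LYP-D3(BJ)/ma-def2-SVP (with p functions on hydrogen) in a conductor-like polarizable continuum model of acetonitrile that comes to 16.9 kcal/mol. How far apart do the two zeros lie on the level of the geometries? The barrier in electronic energy at B3LYP-D3(BJ)/ma-def2-SVP (with p functions on hydrogen) in a conductor-like polarizable continuum model of acetonitrile counted from the complex of the two partners and that counted from the separated molecules lie 0.2 kcal/mol apart, which counts as about the same. One caution: in a basis of this size each partner borrows the other's basis functions once the two are close, which lowers the complex and the transition state by a few kcal/mol against the separated molecules (basis-set superposition).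

What do other levels give for this saddle point? With the saddle point and the minima on both sides kept as optimised at B3LYP-D3(BJ)/ma-def2-SVP (with p functions on hydrogen), the barrier in electronic energy above the separated molecules in a conductor-like polarizable continuum model of acetonitrile comes to 11.6 kcal/mol at B3LYP-D3(BJ)/ma-def2-SVP (with p functions on hydrogen), 17.1 kcal/mol at M06-2X/def2-TZVP, 17.3 kcal/mol at ωB97X-D/def2-TZVP and 17.1 kcal/mol at ωB97M-V/def2-TZVP.

How strongly does the barrier depend on the medium? Going from the gas phase to a conductor-like polarizable continuum model of dichloromethane at B3LYP-D3(BJ)/ma-def2-SVP (with p functions on hydrogen), both on the geometries optimised in a conductor-like polarizable continuum model of acetonitrile, in electronic energy, lowers the barrier, counted from the separated molecules, by 7.9 kcal/mol. Next, going from the gas phase to a conductor-like polarizable continuum model of acetonitrile at B3LYP-D3(BJ)/ma-def2-SVP (with p functions on hydrogen), both on the geometries optimised in a conductor-like polarizable continuum model of acetonitrile, in electronic energy, lowers the barrier, counted from the separated molecules, by 8.9 kcal/mol. Last, going from the gas phase to a conductor-like polarizable continuum model of water at B3LYP-D3(BJ)/ma-def2-SVP (with p functions on hydrogen), both on the geometries optimised in a conductor-like polarizable continuum model of acetonitrile, in electronic energy, lowers the barrier, counted from the separated molecules, by 9.1 kcal/mol.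

Where does the step lead? The step has a reaction energy in electronic energy between the minima at the two ends of the path at ωB97M-V/def2-TZVP//B3LYP-D3(BJ)/ma-def2-SVP (with p functions on hydrogen) in a conductor-like polarizable continuum model of acetonitrile that comes to -18.4 kcal/mol. It also has a reaction energy in electronic energy between the minima at the two ends of the path at B3LYP-D3(BJ)/ma-def2-SVP (with p functions on hydrogen) in a conductor-like polarizable continuum model of acetonitrile that comes to -23.2 kcal/mol.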